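Notes for later, on one ring cleavage. Start at the drawing of the reactant, `COC(=O)C[C@@:7]1(C(F)(F)F)[CH2:4][C:3](=O)[O:6]1`. C7 carries the trifluoromethyl group and a methylene arm that ends in the methyl ester, and its other two bonds go to O6 and C4. C7 has no hydrogen on it, and the drawing gives it a defined configuration. C4 next door is a plain methylene, with nothing on it beyond its two hydrogens and its ring neighbours C7 and C3. C3 is the carbonyl carbon of the lactone: it holds a double bond to an oxygen outside the ring and a single bond to O6. The ring runs C7, C4, C3, O6 and back to C7, so the drawn molecule has a four-membered ring. The ester group stays outside that ring.

Now the whole step as drawn: `COC(=O)C[C@@:7]1(C(F)(F)F)[CH2:4][C:3](=O)[O:6]1>>COC(=O)C[C:7](C(F)(F)F)=[CH2:4].O=[C:3]=[O:6]`. Which bonds have to change to get from left to right? C4-C3 breaks. C7-O6 breaks. These two bonds share no atom, so the ring comes apart into two molecules. C4-C7 rises to a double bond. O6-C3 rises to a double bond. The alkene `[CH2:4]=[C:7](CC(=O)OC)C(F)(F)F` keeps the trifluoromethyl group and the ester arm on C7, with C4 as its terminal methylene. The other product, `O=[C:3]=[O:6]`, is carbon dioxide, made of C3, O6 and the former carbonyl oxygen. No atom pair becomes newly bonded here: every bond in the two products joins atoms already joined in the reactant. The alkene has no stereocentre, so the configuration drawn at C7 is gone.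

How high is the saddle point between the lactone and these two products? No structure was relaxed in a solvent: each number there rests on single points at the gas-phase geometries and is set against the gas phase; energies are electronic, at B3LYP-D3(BJ)/def2-SVP, the barrier counted from the minimum at the reactant end of the path; 0.5 kcal/mol or less counts as about the same. For this opening of the ring the calculation finds a barrier of 41.3 kcal/mol in the gas phase. With the conductor-like model, acetonitrile lowers the barrier by 1.4 kcal/mol; toluene lowers it by 0.7 kcal/mol. With SMD, acetonitrile lowers the barrier by 1.4 kcal/mol; toluene lowers it by 0.6 kcal/mol. The conductor-like model and SMD lie within 0.5 kcal/mol of each other in the barrier, for each solvent. The charges are IAO charges. The labelled atoms are C3, C4, O6 and C7 of the lactone ring as drawn: C4-C3 breaks, C7-O6 breaks, C4-C7 rises to a double bond and O6-C3 rises to a double bond. Signs aside, the labelled atoms bear 0.25 e more charge at the transition state than at the reactant end of the path. In every 100 steps computed alike whose labelled atoms bear over 0.10 e more charge, signs aside, at the transition state, acetonitrile in the conductor-like model lowers the barrier in 71, raises it in 9 and leaves it about the same in 20: this step belongs to the 71 with the lower barrier; in SMD acetonitrile lowers this step's barrier.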